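`CC[C:3]#[N+:7][N-:2]C.C[C:5]#[CH:9]>>CC[c:3]1[n:7][n:2](C)[cH:9][c:5]1C`

`C[N-:2][N+:7]#[C:3]C(F)(F)F.C[C:5]#[CH:9]>>C[n:2]1[n:7][c:3](C(F)(F)F)[c:5](C)[cH:9]1`

The pair shown is made of two reactions of a single class: from left to right as drawn, a 1,3-dipolar cycloaddition of a nitrile imine to an alkyne each time.

A single group distinguishes the two structures: C3 carries an ethyl group in the ethyl member and a trifluoromethyl group in the trifluoromethyl member. On the left-hand side of each reaction stand two separate molecules. One is the nitrile imine, a chain of C3, N7 and N2 in which C3 and N7 share a triple bond, N7 carries the positive formal charge, and N2 carries the negative formal charge and a methyl group. The other is propyne, with a triple bond between C5, which bears a methyl group, and C9, which bears a hydrogen. On the right-hand side stands one uncharged molecule, a pyrazole whose five-membered ring runs through C3, N7, N2, C9 and C5. Two bonds are new in both members: C3-C5 forms and N2-C9 forms. The triple bonds C3-N7 and C5-C9 are gone; each of these atom pairs is now joined by a ring bond. The changed group stands directly on C3, an atom whose bonds change, on both sides: on the left at the end of the nitrile imine chain, on the right on the ring carbon between N7 and C5.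

The level B3LYP-D3(BJ)/def2-SVP and the gas phase are common to the four reaction energies; right-hand side less left-hand side, taken between the separate, relaxed molecules of the two sides: that is either member's reaction energy; structures are not part of the comparison: reactants and products are those of B3LYP-D3(BJ)/def2-SVP, and so are the harmonic frequencies; two reaction energies within 1.0 kcal/mol of each other are too close to call; otherwise the more negative one is named as the lower; free energy is meant at 298.15 K, with each molecule as an ideal gas at 1 atm; both reactions join two molecules into one; the entropy lost with the free motion of two molecules enters only the free energy, with a plus sign. The ethyl member's reaction energy in electronic energy amounts to -109.2 kcal/mol, the trifluoromethyl member's to -115.2 kcal/mol; the difference comes to 6.0 kcal/mol, and the lower value belongs to the trifluoromethyl member. Taken in free energy, the reaction energy is -90.8 kcal/mol in the ethyl member's case and -96.5 kcal/mol in the trifluoromethyl member's: the trifluoromethyl member is lower in reaction energy by 5.7 kcal/mol. On paper, the trifluoromethyl member's reaction forwards and the ethyl member's backwards add up to an exchange, whose energy is the trifluoromethyl member's reaction energy less the ethyl member's. As the kind of energy changes, the ethyl member's reaction energy shifts by +18.4 kcal/mol, the trifluoromethyl member's by +18.7 kcal/mol; the difference between the two changes by 0.3 kcal/mol, from -6.0 kcal/mol to -5.7 kcal/mol. From 136 reactions of this class 114 pairs were formed and counted: by size, reaction energies shift by 19.5 kcal/mol in the median and differences change by 0.4 kcal/mol; eight in ten differences change by no more than 1.0 kcal/mol; ranking is possible in electronic energy for 87 pairs: in free energy the ranking comes out the same in 83, opposite in 1, too close to call in 3; that count includes this pair. For a pair of the class that was not counted, carry the difference in electronic energy over unchanged; eight times out of ten the difference in free energy lies within 1.0 kcal/mol of that; of the 87 ranked pairs the ranking survives in 83; for a single reaction energy the median shift is 19.5 kcal/mol, two times the difference's 0.4 kcal/mol or more; the 1.0 kcal/mol reflects how the differences scatter, not how accurate the harmonic treatment is. In this pair the difference changes by 0.3 kcal/mol, within the rule's 1.0 kcal/mol; in electronic energy as in free energy, the lower reaction energy belongs to the trifluoromethyl member.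

How often such an estimate holds was counted on some computed cases of the class; for further cases it may hold less often.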